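`C[S@@:9](=[O:5])[C@@:4](C)(CCc1ccco1)[CH3:8]`

Here is what you have to make and break: H8-O5 forms, H8-C8 breaks and C4-S9 breaks, in the step `C[S@@:9](=[O:5])[C@@:4](C)(CCc1ccco1)[CH3:8]>>C[S:9][OH:5].C[C:4](CCc1ccco1)=[CH2:8]`. As drawn, from left to right, this step is a sulfoxide syn elimination.

Read the structures with me. Where does H8 sit in the reactant? On C8, a methyl carbon attached to C4. Which atom receives it? O5, the oxygen on S9. C4 carries a second methyl group and the chain that ends in the five-membered ring with its oxygen, and that ring is drawn alike on both sides. On the right you find two separate molecules, and C8-C4 rises to a double bond in the one that keeps the chain, while S9-O5 drops to a single bond in the other.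

What is open here? How high is the barrier for this step? What number does each level of theory put on it? And where do the separate products lie?

The saddle point and the minima on both sides were optimised at B3LYP-D3(BJ)/def2-SVP, and every other level you meet today is a single point on those geometries. One convention before any number: unless something else is named, an energy here is an electronic energy at B3LYP-D3(BJ)/def2-SVP in the gas phase and a barrier is counted from the reactant at its lowest located minimum.

So, how high? On the optimised structures, the calculation gives a 23.2 kcal/mol barrier at B3LYP-D3(BJ)/def2-SVP in the gas phase, in electronic energy, above the reactant at its lowest located minimum. Take the first single point on those structures, and you have a 22.8 kcal/mol barrier at B3LYP/6-31G(d)//B3LYP-D3(BJ)/def2-SVP in the gas phase, in electronic energy, above the reactant at its lowest located minimum. The second single point brings a 33.0 kcal/mol barrier at M06-2X/def2-TZVP//B3LYP-D3(BJ)/def2-SVP in the gas phase, in electronic energy, above the reactant at its lowest located minimum.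

Now turn to the products. For the geometry's own level, you get a 13.8 kcal/mol reaction energy at B3LYP-D3(BJ)/def2-SVP in the gas phase, in electronic energy, between the separate, relaxed molecules of the two sides. The first single point yields a 5.2 kcal/mol reaction energy at B3LYP/6-31G(d)//B3LYP-D3(BJ)/def2-SVP in the gas phase, in electronic energy, between the separate, relaxed molecules of the two sides. The second one yields a 16.1 kcal/mol reaction energy at M06-2X/def2-TZVP//B3LYP-D3(BJ)/def2-SVP in the gas phase, in electronic energy, between the separate, relaxed molecules of the two sides.

Back to the barrier, then. How far does each single point stand from the geometry's own level? Take them in the same order as before. With B3LYP-D3(BJ)/def2-SVP as the reference, B3LYP/6-31G(d)//B3LYP-D3(BJ)/def2-SVP moves the barrier, counted from the reactant at its lowest located minimum, by no more than 0.4 kcal/mol, in electronic energy in the gas phase: the two values count as about the same. And the other one? With B3LYP-D3(BJ)/def2-SVP as the reference, M06-2X/def2-TZVP//B3LYP-D3(BJ)/def2-SVP gives a barrier, counted from the reactant at its lowest located minimum, that is 9.8 kcal/mol higher, in electronic energy in the gas phase.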